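`CC(C)(C)[C:6]1=[CH:4][CH2:9][N:3]=[N:2][CH2:8]1`

A: The tert-butyl group sits on C6, a ring carbon with a double bond to C4 and a single bond to the methylene carbon C8. C4 carries one hydrogen and is joined to the other methylene carbon, C9. Each methylene carbon is bonded to a nitrogen of the azo group: C8 to N2, C9 to N3.

B: The ring has six atoms: four carbons and two nitrogens. C8 is bonded to the carbon bearing the tert-butyl group; C9 is bonded to C4, which bears hydrogen. What does the drawn step do to this ring?

A: Drawn in full, it is `CC(C)(C)[C:6]1=[CH:4][CH2:9][N:3]=[N:2][CH2:8]1>>CC(C)(C)[C:6]([CH:4]=[CH2:9])=[CH2:8].[N:3]#[N:2]`. The step drawn here, read from left to right, is a retro-Diels-Alder loss of dinitrogen from a 3,6-dihydropyridazine to a diene.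

B: Which bonds are affected?

A: C9-N3 and C8-N2 break. C9-C4 rises to a double bond, C6-C8 rises to a double bond, and N2-N3 rises to a triple bond. C4-C6 drops to a single bond.

B: What would one reason from these structures alone, with no energies yet?

A: The forecaster reasoned that six electrons would shift around the ring. It concluded that the path would run in one stage through a single transition state. The forecaster argued that losing so stable a molecule as dinitrogen would make the step strongly downhill. The forecaster inferred that the transition state would be central, with the carbon-nitrogen bonds partly stretched.

B: And the tert-butyl group, would it treat the two methylene ends alike?

A: The forecaster judged that stretching C8-N2 would build allylic character over C8, C6 and C4, and that the electron-releasing tert-butyl group would stabilise the electron deficiency there; the latter premise is probably mistaken, since the group sits on the middle carbon of that allyl unit, where it helps little. On that premise, C9 would have no such neighbour, and the forecaster concluded that C8-N2 would change before C9-N3.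

B: How high should the climb be?

A: The forecaster reasoned that an allowed six-electron path should put the barrier above simple ring openings and below a homolytic cleavage. It guessed a single figure between those two.

B: Then let us walk the path from the reactant end. On what footing do the numbers stand?

A: What follows is electronic energy at B3LYP-D3(BJ)/def2-SVP in the gas phase wherever nothing else is named, with each barrier counted from the minimum at the reactant end of the path. By bond order is meant the Wiberg bond order in the IAO basis, by charge the IAO charge.

B: Which atoms are worth watching on the climb?

A: The two carbon-nitrogen bonds carry the story, and their lengths and bond orders can be read side by side. 4% into the stretch of the path in which the bonds change, the electronic energy at B3LYP-D3(BJ)/def2-SVP in the gas phase stands at 3.6 kcal/mol above the minimum at the reactant end of the path; C9-N3 is 1.60 Å long (bond order 0.87), C8-N2 is 1.60 Å long (0.87).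

B: Where along that stretch is the saddle point?

A: The transition state lies at 28% of the stretch of the path in which the bonds change. The blind forecast that the transition state would be central holds: judged by how far the bond changes have come, the transition state is central.

B: How high does it stand?

A: The calculation gives a barrier in electronic energy above the minimum at the reactant end of the path at B3LYP-D3(BJ)/def2-SVP in the gas phase that comes to 11.2 kcal/mol. Beside it stands a barrier in electronic energy above the minimum at the reactant end of the path at ωB97M-V/def2-TZVP//B3LYP-D3(BJ)/def2-SVP in the gas phase that comes to 14.5 kcal/mol. The blind forecast of 32.0 kcal/mol for the barrier in electronic energy above the minimum at the reactant end of the path at B3LYP-D3(BJ)/def2-SVP in the gas phase came out 20.8 kcal/mol too high.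

B: Now the order of events. Do the two carbon-nitrogen bonds go one after the other?

A: C9-N3 reaches half of its change at 34% of the stretch of the path in which the bonds change, and C8-N2 reaches half of its change at 35% of that stretch. At the transition state, C9-N3 and C8-N2 are about equally far along. On the sequence of the two bonds, the blind forecast that C8-N2 would change before C9-N3 along the path does not hold: along the path C9-N3 and C8-N2 change together. As for the shape of the whole path, the forecast that the path would run in one stage holds: along the path the bonds change in one stage.

B: What remains of the two carbon-nitrogen bonds on the far side of the saddle point?

A: Their lengths and bond orders deserve one more look, beside the energy. 76% into the stretch of the path in which the bonds change, the electronic energy at B3LYP-D3(BJ)/def2-SVP in the gas phase stands at 10.5 kcal/mol below the minimum at the reactant end of the path; C9-N3 is 2.34 Å long (bond order 0.10), C8-N2 is 2.33 Å long (0.11). At 76% of that stretch the path is not yet at its end: the energy there lies 18.9 kcal/mol above the minimum at the product end of the path. Overall the step has a -29.4 kcal/mol reaction energy in electronic energy between the minima at the two ends of the path at B3LYP-D3(BJ)/def2-SVP in the gas phase.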